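Methane adds across the ketone carbonyl of an amino enol ketone: `C[C:9](/C(N)=C\O)=[O:6].[CH4:5]>>C[C:9](/C(N)=C\O)([OH:6])[CH3:5]`. How high is the barrier of this step, and where between the two sides does its transition state stand? On the convention of the answer: what follows is electronic energy at B3LYP-D3/TZVP in the gas phase wherever nothing else is named, with each barrier counted from the separate reactants, each as the data set optimised it on its own. Bond orders and charges are ours, at B3LYP-D3(BJ)/def2-SVP on the geometries of the RGD1 data set; the energies are that set's own, at B3LYP-D3/TZVP; the set assigned the saddle point to this reaction with a trained classifier, and it reports no path followed from it at a DFT level.

Which bonds change? In the reactants, C9 is the carbonyl carbon. It carries a methyl group, the alkene carbon that bears the amino group, and a double bond to O6. Methane brings C5 and one of its hydrogens, H5. In the product, C9 holds a second methyl group, and O6 is a hydroxyl oxygen. So C9-C5 forms, O6-H5 forms and C5-H5 breaks, while C9-O6 drops to a single bond. The amino group, the alkene and the enol hydroxyl group are drawn alike on both sides.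

What shape does the saddle point have? The four reacting atoms C9, C5, H5 and O6 are joined in a ring of four atoms. H5 sits between the carbon that gives it up and the oxygen that receives it. For this ring the calculation gives lengths of 2.01 Å for C9-C5 and 1.31 Å for O6-H5 and 1.39 Å for C5-H5 at the transition state.

How far has each bond changed there? A word on the measures: the charges are IAO charges and the bond orders are of Wiberg's kind, in the IAO basis, at B3LYP-D3(BJ)/def2-SVP on the data set's geometries. For the bond of methane that breaks, the calculation finds that C5-H5 stands at 71% of its change in bond order at the transition state. For the two new bonds it finds that C9-C5 stands at 45% of its change in bond order, and that O6-H5 stands at 32% of its change in bond order. Set against the new bond at carbon, at the transition state, C9-C5 is less advanced than C5-H5; set against the new bond at oxygen, C5-H5 is further along than O6-H5 at the transition state.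

What of the carbonyl bond itself? The calculation gives a C9-O6 bond order of 1.10 at the transition state.

How evenly do the changes run, and what kind of transition state is this? The calculation gives a synchronicity of 0.78 at the transition state, and the three forming and breaking bonds have made 49% of their change in bond order on average at the transition state. By this measure this is a central transition state.

How do the two sides compare in energy? One carbon-hydrogen bond and the second bond of the carbonyl group are traded for a carbon-carbon bond and an oxygen-hydrogen bond. The calculation gives a reaction energy of 2.3 kcal/mol in electronic energy at B3LYP-D3/TZVP in the gas phase (between the molecules of the two sides, each as the data set optimised it on its own).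

How high is the climb to the four-membered ring? The calculation gives a barrier of 81.9 kcal/mol in electronic energy at B3LYP-D3/TZVP in the gas phase (above the separate reactants, each as the data set optimised it on its own). For the way back, the loss of methane from the tertiary alcohol, it gives a reverse barrier of 79.6 kcal/mol in electronic energy at B3LYP-D3/TZVP in the gas phase (above the product as the data set optimised it on its own).

In short: a barrier of 81.9 kcal/mol in electronic energy at B3LYP-D3/TZVP in the gas phase (above the separate reactants, each as the data set optimised it on its own); a central transition state.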